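`C[SiH:8](C)[C:5](c1ccc(C#N)cc1)=[O:4]`

Notes to self: read the drawing before anything else. C5 is a carbonyl carbon. It holds O4 by a double bond, it carries a benzene ring with a cyano group para to it, and its third neighbour is silicon. Si8 bears two methyl groups and one hydrogen. O4 is bonded to C5 alone.

The step as drawn: `C[SiH:8](C)[C:5](c1ccc(C#N)cc1)=[O:4]>>C[SiH:8](C)[O:4][C:5]c1ccc(C#N)cc1`

The step drawn here, read from left to right, is a 1,2-shift of silicon from carbon to oxygen in an acylsilane.

Going through the two sides atom by atom: Si8-O4 forms, Si8-C5 breaks, and C5-O4 drops to a single bond. On the right, C5 holds two bonds, one to O4 and one to the ring. The methyl groups, the hydrogen on silicon, the ring and the cyano group stand the same on both sides, so the whole change is confined to three neighbouring atoms.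

The saddle point and the minima on both sides were optimised at B3LYP-D3(BJ)/def2-SVP in gas phase, and every other level in these notes is a single point on those geometries. What is open? How far does each change of level shift the barrier, and which way? What does the dispersion term do to it? How high does the saddle point stand at each level? And what does the product side come to at each of them?

Note for later: what follows is electronic energy at B3LYP-D3(BJ)/def2-SVP in the gas phase wherever nothing else is named, with each barrier counted from the reactant at its lowest located minimum.

Shifts come before barriers, one level at a time, each counted from the geometry's own level. Start with the dispersion term. At B3LYP-D3(BJ)/def2-SVP, in electronic energy, the D3(BJ) dispersion term raises the barrier, counted from the reactant at its lowest located minimum, by 1.7 kcal/mol. Next, in electronic energy in the gas phase, the change from B3LYP-D3(BJ)/def2-SVP to B3LYP/6-31G(d)//B3LYP-D3(BJ)/def2-SVP lowers the barrier, counted from the reactant at its lowest located minimum, by 3.9 kcal/mol. Then, in electronic energy in the gas phase, the change from B3LYP-D3(BJ)/def2-SVP to B3LYP-D3(BJ)/def2-TZVP//B3LYP-D3(BJ)/def2-SVP lowers the barrier, counted from the reactant at its lowest located minimum, by 3.5 kcal/mol.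

Now the remaining pair of levels, the smaller basis set name in each pair again taken ahead of the other. in electronic energy in the gas phase, the change from B3LYP-D3(BJ)/def2-SVP to ωB97X-D/def2-SVP//B3LYP-D3(BJ)/def2-SVP moves the barrier, counted from the reactant at its lowest located minimum, by 0.0 kcal/mol, which counts as about the same. To close the shifts, in electronic energy in the gas phase, the change from B3LYP-D3(BJ)/def2-SVP to ωB97X-D/def2-TZVP//B3LYP-D3(BJ)/def2-SVP lowers the barrier, counted from the reactant at its lowest located minimum, by 3.8 kcal/mol.

Now the barriers themselves, in the same order of levels. The geometry's own level comes at the head: the calculation gives a barrier above the reactant at its lowest located minimum, in electronic energy at B3LYP-D3(BJ)/def2-SVP in the gas phase that comes to 36.8 kcal/mol. Next in line stands a barrier above the reactant at its lowest located minimum, in electronic energy at B3LYP/def2-SVP//B3LYP-D3(BJ)/def2-SVP in the gas phase that comes to 35.1 kcal/mol. Then comes a barrier above the reactant at its lowest located minimum, in electronic energy at B3LYP/6-31G(d)//B3LYP-D3(BJ)/def2-SVP in the gas phase that comes to 32.9 kcal/mol. The computed entry after that is a barrier above the reactant at its lowest located minimum, in electronic energy at B3LYP-D3(BJ)/def2-TZVP//B3LYP-D3(BJ)/def2-SVP in the gas phase that comes to 33.3 kcal/mol. The final pair of entries for the saddle point is a barrier above the reactant at its lowest located minimum, in electronic energy at ωB97X-D/def2-SVP//B3LYP-D3(BJ)/def2-SVP in the gas phase that comes to 36.8 kcal/mol and a barrier above the reactant at its lowest located minimum, in electronic energy at ωB97X-D/def2-TZVP//B3LYP-D3(BJ)/def2-SVP in the gas phase that comes to 33.0 kcal/mol.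

That leaves the product, with C5 on two bonds and Si8 on O4. What separates the two minima, level by level? The geometry's own level has a reaction energy of 30.4 kcal/mol between the reactant and the product, each at its lowest located minimum, in electronic energy at B3LYP-D3(BJ)/def2-SVP in the gas phase. Next comes a reaction energy of 28.2 kcal/mol between the reactant and the product, each at its lowest located minimum, in electronic energy at B3LYP/def2-SVP//B3LYP-D3(BJ)/def2-SVP in the gas phase. The entry after it is a reaction energy of 27.7 kcal/mol between the reactant and the product, each at its lowest located minimum, in electronic energy at B3LYP/6-31G(d)//B3LYP-D3(BJ)/def2-SVP in the gas phase. Then the notes carry a reaction energy of 26.8 kcal/mol between the reactant and the product, each at its lowest located minimum, in electronic energy at B3LYP-D3(BJ)/def2-TZVP//B3LYP-D3(BJ)/def2-SVP in the gas phase. The final pair is a reaction energy of 31.0 kcal/mol between the reactant and the product, each at its lowest located minimum, in electronic energy at ωB97X-D/def2-SVP//B3LYP-D3(BJ)/def2-SVP in the gas phase and a reaction energy of 27.3 kcal/mol between the reactant and the product, each at its lowest located minimum, in electronic energy at ωB97X-D/def2-TZVP//B3LYP-D3(BJ)/def2-SVP in the gas phase.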